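On seeing the two structures, the forecaster thought of an oxygen handed across a double bond. The drawn reaction is `C/[CH:1]=[CH:10]/Br.C[C:2](=[O:9])[O:4][OH:8]>>C[C@H:1]1[C@H:10](Br)[O:8]1.C[C:2]([OH:9])=[O:4]`. Anyone can read off it what has to happen. O8 ends up in a three-membered ring with the two alkene carbons, so C1-O8 forms and C10-O8 forms. The peroxide link O8-O4 breaks. The hydrogen H8 leaves O8 and is found on O9 in the acid that comes off, so O8-H8 breaks and H8-O9 forms. To fix the names, partner A is `C/[CH:1]=[CH:10]/Br`, which bears C1 and C10, and partner B is `C[C:2](=[O:9])[O:4][OH:8]`, which bears C2, O4, H8, O8 and O9. C1 carries the methyl group and C10 carries the bromine.

The forecaster reasoned that the methyl group should push electron density toward C1. It thought that the bromine should pull density away from C10, and that the alkene as a whole should be poorer in electrons than a plain alkyl alkene. The forecaster concluded that the oxygen would find the approach harder, so that the barrier should lie somewhat above that of a simple alkyl alkene. The bond from O8 to C10 was expected to trail its neighbour and to be still long at the saddle point. For the hydrogen, the forecaster pictured a transfer only partly advanced, with H8 expected to stay largely on O8. The contact from H8 to O9 should, in the forecaster's view, be drawn in but remain short of a real bond. The forecaster judged that a stretched peroxide link, long carbon-oxygen bonds and an unfinished hydrogen transfer should balance out. Its guess for the place of the transition state on the path was central.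

Now the calculation, starting with the geometry of the saddle point. On the methyl side, the optimised structure has a C1-O8 distance of 1.92 Å at the transition state. On the bromine side it has a C10-O8 distance of 2.21 Å. The forecast of 2.25 Å for C10-O8 was 0.04 Å too long, which counts as a hit. For scale, the finished ring shows a C10-O8 distance of 1.40 Å at the product end of the path.

Next the hydrogen. In the computed saddle point H8 is found with an O8-H8 distance of 1.02 Å at the transition state, set against an O8-H8 distance of 0.99 Å at the reactant end of the path. Toward the carbonyl oxygen the structure shows an H8-O9 distance of 1.60 Å at the transition state. On this contact, the forecast of 1.45 Å for H8-O9 was 0.15 Å too short, which counts as a hit. The peroxide link stands at an O8-O4 distance of 1.85 Å, against an O8-O4 distance of 1.43 Å at the reactant end of the path.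

How high is the climb to this point? A word on conventions comes in here: energies are given in electronic energy at ωB97M-V/def2-TZVP//B3LYP-D3(BJ)/def2-SVP in the gas phase, unless something else is named, and a barrier is counted from the separated molecules. The two molecules have to pass a barrier of 27.0 kcal/mol in electronic energy above the separated molecules at ωB97M-V/def2-TZVP//B3LYP-D3(BJ)/def2-SVP in the gas phase. The blind forecast of 20.0 kcal/mol for the barrier in electronic energy above the separated molecules at ωB97M-V/def2-TZVP//B3LYP-D3(BJ)/def2-SVP in the gas phase was 7.0 kcal/mol too low. Across the whole step the calculation finds a reaction energy of -51.2 kcal/mol in electronic energy between the separate, relaxed molecules of the two sides at ωB97M-V/def2-TZVP//B3LYP-D3(BJ)/def2-SVP in the gas phase.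

What remains is how far along the path the saddle point lies, and lengths alone are awkward for that. Bond orders put all five bonds on one scale; the charges are IAO charges and the bond orders are of Wiberg's kind, in the IAO basis, at B3LYP-D3(BJ)/def2-SVP. For the peroxide link, O8-O4 has made 49% of its change in bond order at the transition state. For the two ring bonds, C1-O8 has made 43% of its change in bond order, and C10-O8 has made 26% of its change in bond order. For the hydrogen, H8-O9 has made 16% of its change in bond order, and O8-H8 has made 12% of its change in bond order. Charge has also moved between the molecules: partner A has given up 0.33 e of charge at the transition state. Over the set of bonds, on average the several forming and breaking bonds stand at 29% of their change in bond order at the transition state. As to the place of the saddle point, the blind forecast that the transition state would be central does not hold: the saddle point is early.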